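What has to be known first? Only the drawing: `CC(=O)OC[C:9]1([C:7](C)=O)[CH:6]=[CH:1][CH:8]=[CH:5]1>>CC(=O)OC[C:9]1=[CH:5][CH:8]=[CH:1][C@H:6]1[C:7](C)=O`. The ring in the drawing holds five carbon atoms. On the left, C9 is its saturated carbon, and it carries two groups: an acetyl group bound through its carbonyl carbon C7, and an acetoxymethyl group. Next to it stand C6 and C5, each with one hydrogen and each the end of a ring double bond, C6 to C1 and C5 to C8. On the right, the acetyl group sits on C6, which has become the saturated carbon, and the acetoxymethyl group stays on C9. What must change? C7-C6 forms and C7-C9 breaks. C9-C5 and C1-C8 each rise to a double bond, while C6-C1 and C8-C5 each drop to a single bond.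

The step drawn here, read from left to right, is a [1,5]-sigmatropic shift of an acyl group around a cyclopentadiene ring.

How high should such a shift stand, with only the structures to go on? The forecaster reasoned that an acyl group should migrate well. It reasoned that the carbonyl carbon could take up density from the ring during the crossing. The forecaster assumed that the ring would hold the two ends of the shift close together. The forecaster expected a barrier below that of an alkyl shift.

And where should the step end? The forecaster reasoned that the product would swap one doubly substituted saturated carbon for two singly substituted centres. It argued that this relief should favour the product, and that an alkyl substituent on an alkene carbon should help too. The forecaster expected only a small gain, because the acetyl group would stay unconjugated with the diene. It concluded that the step should run downhill.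

What counts as an energy has to be fixed now: here the level is ωB97M-V/def2-TZVP//B3LYP-D3(BJ)/def2-SVP in the gas phase, energies are told in electronic energy and a barrier is measured from the reactant at its lowest located minimum, save where something else is named. How high is the saddle point, then? The calculation gives a barrier that comes to 22.2 kcal/mol in electronic energy above the reactant at its lowest located minimum at ωB97M-V/def2-TZVP//B3LYP-D3(BJ)/def2-SVP in the gas phase. On the height: the blind forecast of 24.0 kcal/mol for the barrier in electronic energy above the reactant at its lowest located minimum at ωB97M-V/def2-TZVP//B3LYP-D3(BJ)/def2-SVP in the gas phase turned out 1.8 kcal/mol too high, which counts as a hit.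

Where does the count begin? Beside the zero used so far there stands a second one, the minimum at which the path itself begins. Counted from there, the same saddle point has a barrier that comes to 20.5 kcal/mol in electronic energy above the minimum at the reactant end of the path at ωB97M-V/def2-TZVP//B3LYP-D3(BJ)/def2-SVP in the gas phase.

How much hangs on the level? Level after level on the same structures (the saddle point and the minima on both sides, from B3LYP-D3(BJ)/def2-SVP), the barrier in electronic energy above the reactant at its lowest located minimum in the gas phase reads 19.4 kcal/mol at B3LYP-D3(BJ)/def2-SVP, 20.2 kcal/mol at M06-2X/6-311+G(d,p), 19.9 kcal/mol at M06-2X/6-31G(d), 18.6 kcal/mol at PBE0-D3(BJ)/def2-TZVP and 22.2 kcal/mol at ωB97M-V/def2-TZVP. Each level can now be held against the one that made the geometries, one comparison at a time. To begin with, in electronic energy in the gas phase, the change from B3LYP-D3(BJ)/def2-SVP to M06-2X/6-31G(d)//B3LYP-D3(BJ)/def2-SVP moves the barrier, counted from the reactant at its lowest located minimum, by 0.5 kcal/mol: the two values count as about the same. Next, in electronic energy in the gas phase, the change from B3LYP-D3(BJ)/def2-SVP to M06-2X/6-311+G(d,p)//B3LYP-D3(BJ)/def2-SVP moves the barrier, counted from the reactant at its lowest located minimum, by 0.8 kcal/mol: the two values count as about the same. Then, in electronic energy in the gas phase, the change from B3LYP-D3(BJ)/def2-SVP to PBE0-D3(BJ)/def2-TZVP//B3LYP-D3(BJ)/def2-SVP moves the barrier, counted from the reactant at its lowest located minimum, by 0.8 kcal/mol: the two values count as about the same.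

What remains to ask is what a surrounding continuum does. The barrier, counted from the reactant at its lowest located minimum, moves by 0.5 kcal/mol on the way from the gas phase into a conductor-like polarizable continuum model of toluene, at B3LYP-D3(BJ)/def2-SVP, in electronic energy: the two values count as about the same, and the barrier, counted from the reactant at its lowest located minimum, moves by 0.5 kcal/mol on the way from the gas phase into the SMD (solvation model based on density) continuum model of toluene, at B3LYP-D3(BJ)/def2-SVP, in electronic energy: the two values count as about the same. Likewise, the barrier, counted from the reactant at its lowest located minimum, moves by 0.8 kcal/mol on the way from the gas phase into a conductor-like polarizable continuum model of acetonitrile, at B3LYP-D3(BJ)/def2-SVP, in electronic energy: the two values count as about the same, and the barrier, counted from the reactant at its lowest located minimum, moves by 0.8 kcal/mol on the way from the gas phase into the SMD (solvation model based on density) continuum model of acetonitrile, at B3LYP-D3(BJ)/def2-SVP, in electronic energy: the two values count as about the same.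

Where does the step lead? The step shows a -1.8 kcal/mol reaction energy in electronic energy between the reactant and the product, each at its lowest located minimum at ωB97M-V/def2-TZVP//B3LYP-D3(BJ)/def2-SVP in the gas phase. The blind forecast of -3.0 kcal/mol for the reaction energy in electronic energy between the reactant and the product, each at its lowest located minimum at ωB97M-V/def2-TZVP//B3LYP-D3(BJ)/def2-SVP in the gas phase turned out 1.2 kcal/mol too low, which counts as a hit. The path ends with a -3.5 kcal/mol reaction energy in electronic energy between the minima at the two ends of the path at ωB97M-V/def2-TZVP//B3LYP-D3(BJ)/def2-SVP in the gas phase. Its two ends also show a -3.9 kcal/mol reaction energy in electronic energy between the minima at the two ends of the path at B3LYP-D3(BJ)/def2-SVP in the gas phase.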